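`[H]/N=C(/C)C(=C)[N:2]=[O:3].[OH2:7]`

Two bonds have to be made and one broken when water adds across the nitroso group of `[H]/N=C(/C)C(=C)[N:2]=[O:3]`. N2-O7 forms and O3-H7 forms, while O7-H7 breaks. The partner is `[OH2:7]`, and the product is the dihydroxyamine `[H]/N=C(/C)C(=C)[N:2]([OH:3])[OH:7]`, in which N2 carries both oxygen atoms. N2-O3, drawn double in the reactant, drops to a single bond in the product. The vinyl carbon bonded to N2, the imine unit and its methyl group are drawn alike on both sides of the equation.

The four atoms N2, O3, H7 and O7 take part in every one of these changes. At the saddle point the reacting atoms form a ring of four atoms, and the hydrogen H7 passes from O7 to O3 within it. The saddle point and the minima on both sides of it were optimised at B3LYP-D3(BJ)/def2-SVP in the gas phase; every other level discussed below is a single point on those geometries.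

How high is the barrier of such a four-membered transfer, and how far does the number depend on the level at which it is evaluated? A convention is needed for what comes next: barriers are counted from the separated molecules; unless something else is named they are given in electronic energy, in the gas phase, at B3LYP-D3(BJ)/def2-SVP. For the addition the geometry's own level yields a 46.7 kcal/mol barrier in electronic energy above the separated molecules at B3LYP-D3(BJ)/def2-SVP in the gas phase.

What do the two triple-zeta levels give on the same structures? Taken by name, one of them returns a 54.5 kcal/mol barrier in electronic energy above the separated molecules at M06-2X/def2-TZVP//B3LYP-D3(BJ)/def2-SVP in the gas phase. As for the difference, going from B3LYP-D3(BJ)/def2-SVP to M06-2X/def2-TZVP//B3LYP-D3(BJ)/def2-SVP, in electronic energy in the gas phase, raises the barrier, counted from the separated molecules, by 7.8 kcal/mol. The remaining level returns a 53.1 kcal/mol barrier in electronic energy above the separated molecules at ωB97M-V/def2-TZVP//B3LYP-D3(BJ)/def2-SVP in the gas phase. Here, going from B3LYP-D3(BJ)/def2-SVP to ωB97M-V/def2-TZVP//B3LYP-D3(BJ)/def2-SVP, in electronic energy in the gas phase, raises the barrier, counted from the separated molecules, by 6.3 kcal/mol.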